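`CC1(C)[CH:9]=[CH:1][CH:2]=[CH:7]1.C[C:6](C)=[S:3]`

Two methyl groups sit on the ring carbon between C9 and C7 in `CC1(C)[CH:9]=[CH:1][CH:2]=[CH:7]1`, and two methyl groups also sit on C6 in `C[C:6](C)=[S:3]`, where C6 carries a double bond to S3. The diene ring has five members, all of them carbon. The product side holds one molecule, `CC1(C)[C@@H:9]2[CH:1]=[CH:2][C@H:7]1[S:3][C:6]2(C)C`. As drawn, from left to right, this step is a hetero-Diels-Alder reaction of a diene with a thiocarbonyl compound. C9 and C7 are the diene ends, and C1 and C2 are its inner carbons; each of the four carries one hydrogen. On the product side, C9-C6 forms as a new carbon-carbon bond. C7-S3 forms as a new carbon-sulfur bond. C6-S3 drops to a single bond. C9-C1 drops to a single bond, C2-C7 drops to a single bond, and C1-C2 rises to a double bond. The product is bicyclic, and its new ring has six members. That ring runs through C9, C1, C2, C7, S3 and C6, and the carbon with its two methyl groups spans it as a one-atom bridge between C9 and C7. C6 now has four carbon and sulfur neighbours: two methyl groups, C9 and S3. C9 and C7 are stereocentres in the product as drawn. By reaction energy is meant the difference between the separate, relaxed molecules of the two sides; electronic energies in the gas phase are used throughout; one set of geometries, optimised at B3LYP-D3(BJ)/def2-SVP, serves both levels. The reaction energy of this step is -22.2 kcal/mol at B3LYP-D3(BJ)/def2-SVP, -15.6 kcal/mol at B3LYP-D3(BJ)/def2-TZVP: a shift of +6.6 kcal/mol. Over 160 counted steps of this class, the shift has a median of +5.4 kcal/mol, eight of ten from +4.4 kcal/mol to +6.3 kcal/mol; this step, not one of those counted, lies over that span. For a further step of this class, its reaction energy at B3LYP-D3(BJ)/def2-SVP plus 5.4 kcal/mol stands for the one at B3LYP-D3(BJ)/def2-TZVP; 1.0 kcal/mol is the margin, that span's farthest reach from its median; it is the shift's spread that the margin measures: how near either level comes to the true value is another matter. Worked on this step, -22.2 kcal/mol plus 5.4 kcal/mol makes -16.8 kcal/mol; the calculation at B3LYP-D3(BJ)/def2-TZVP has -15.6 kcal/mol; the two values lie 1.2 kcal/mol apart, outside the margin; the rule aside, 6.6 kcal/mol separates the value at B3LYP-D3(BJ)/def2-SVP from the value at B3LYP-D3(BJ)/def2-TZVP. For steps of this kind the more reliable ωB97M-V/def2-TZVP puts the reaction energy about 9 kcal/mol lower than B3LYP-D3(BJ)/def2-TZVP does, which would make it about -25 kcal/mol for this step.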